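What has to happen in `O=[N+]([O-])c1ccc([C:8]#[N+:9][CH2-:1])cc1.N#C[C:7]#[C:6]C#N>>N#C[C:7]1=[C:6](C#N)[CH2:1][N:9]=[C:8]1c1ccc([N+](=O)[O-])cc1`, and how large is its barrier from one kind of calculation to the other?

Two bonds have to be made, C8-C7 and C1-C6, and C7-C6 drops from a triple bond to a double bond in the same step. The step drawn here, read from left to right, is a 1,3-dipolar cycloaddition of a nitrile ylide to an alkyne.

Start with the nitrile ylide. Its reacting chain runs through C8, N9 and C1: C8 is triple-bonded to N9, and N9 is singly bonded to C1. As drawn, N9 carries a formal positive charge, and C1, a methylene end with two hydrogens, carries a formal negative charge. C8 bears a para-nitrophenyl group.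

The alkyne has two triple-bonded carbons, C7 and C6, and each of them bears one cyano group. The molecule has no hydrogen at all.

What is new in the product is a five-membered ring made of C1, C6, C7, C8 and N9. C1 is now a ring methylene group bonded to C6, which also bears its cyano group. C8 is now bonded to C7 and double-bonded to N9, and the formal charges on N9 and C1 are gone.

On geometries from B3LYP-D3(BJ)/def2-SVP throughout: electronic energies in the gas phase, with barriers from the complex of the two partners. The barrier of this step: 2.3 kcal/mol at B3LYP-D3(BJ)/def2-SVP; 2.0 kcal/mol at B3LYP-D3(BJ)/def2-TZVP; the move, -0.3 kcal/mol. Of its class 42 steps are computed alike: for them that move has a median of +0.4 kcal/mol, and eight of ten lie between -0.2 kcal/mol and +0.6 kcal/mol: this step lies under the lower end of that span. +0.4 kcal/mol: so small is the class's median move between B3LYP-D3(BJ)/def2-SVP and B3LYP-D3(BJ)/def2-TZVP; for a next step of this class computed alike the allowance is what matters, 0.6 kcal/mol around the barrier at B3LYP-D3(BJ)/def2-SVP with the median added; eight of ten or more of the counted steps lay inside. This step's own barriers, 2.3 kcal/mol at B3LYP-D3(BJ)/def2-SVP and 2.0 kcal/mol at B3LYP-D3(BJ)/def2-TZVP, differ by 0.3 kcal/mol; adding the median gives 2.7 kcal/mol and leaves 0.7 kcal/mol: outside the allowance; here the barrier at B3LYP-D3(BJ)/def2-SVP taken as it is lies nearer than the sum. This step is itself among the 42 steps counted.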